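`C[CH2:1][OH:6].CC(C)[N:7]=[CH2:3]>>C[CH:1]=[O:6].CC(C)[NH:7][CH3:3]`

`C[CH2:1][OH:6].C1CC([N:7]=[CH2:3])C1>>C[CH:1]=[O:6].C1CC([NH:7][CH3:3])C1`

The two reactions shown share their class: either one, taken from left to right as drawn, is an uncatalysed transfer of two hydrogens from an alcohol to an imine.

The single change between the two structures is the group on N7: an isopropyl group in the isopropyl member, a cyclobutyl group in the cyclobutyl member. The cyclobutyl group is a carbon ring of four atoms; the isopropyl group is an open three-carbon group joined through its middle carbon. In both members the left-hand side holds ethanol and an imine, with N7 and the methylene carbon C3 joined by a double bond. The right-hand side holds acetaldehyde, with C1 and O6 joined by a double bond, and a secondary amine, with N7 and C3 joined by a single bond. H1-C3 and H6-N7 are new on the right-hand side; H1-C1 and O6-H6 are gone from it. On each side the changed group stands directly on N7, an atom whose bonds change, and one atom away from C3. C1 and O6 lie in the other molecule on both sides.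

Reactants and products keep their gas-phase structures, and the solvent model is applied to these in a single-point calculation; a difference of 1.0 kcal/mol or less is too close to call; above that, the lower reaction energy is the more negative or less positive one; the reaction energies compared are electronic ones, from the single level B3LYP-D3(BJ)/def2-SVP; a reaction energy is, for both members, the difference between the separate, relaxed molecules of the two sides, left-hand side subtracted from right-hand side.

For the reaction energy in the gas phase the calculation returns -9.2 kcal/mol for the isopropyl member and -10.1 kcal/mol for the cyclobutyl member; neither is named as the lower, since 0.9 kcal/mol is too close to call.

The isopropyl member has a reaction energy of -8.8 kcal/mol in a conductor-like polarizable continuum model of acetonitrile, the cyclobutyl member one of -10.0 kcal/mol; the cyclobutyl member's reaction energy is the lower of the two, by 1.2 kcal/mol.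

The cyclobutyl member's reaction energy less the isopropyl member's equals the energy of an exchange on paper, in which the cyclobutyl member's reaction runs forwards and the isopropyl member's backwards.

As the medium changes, the isopropyl member's reaction energy shifts by +0.4 kcal/mol, the cyclobutyl member's by +0.1 kcal/mol; the difference reads -0.9 kcal/mol in the gas phase and -1.2 kcal/mol in the conductor-like model of acetonitrile and so changes by 0.3 kcal/mol.

For 133 pairs from 123 reactions of the class, a reaction energy shifts by 0.6 kcal/mol in the median, a difference by 0.5 kcal/mol (sizes only); eight in ten differences change by 1.0 kcal/mol at most; a lower member can be named in the gas phase in 91 pairs: in the conductor-like model of acetonitrile the same member is lower in 89, the other in none, and the call is too close in 2; this pair was itself counted.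

Given a further pair from this class, the difference in the conductor-like model of acetonitrile can be put equal to the one in the gas phase, a rule that is off by 1.0 kcal/mol or less eight times out of ten; the lower member stays the lower in 89 of 91 pairs that can be ranked; one reaction energy alone shifts by 0.6 kcal/mol in the median, more than the 0.5 kcal/mol of a difference but short of double; agreement between the two settings is counted; the accuracy of the continuum model is a separate matter.

For this pair the rule is off by 0.3 kcal/mol, a miss within the 1.0 kcal/mol that covers eight pairs in ten; and a ranking is possible in the conductor-like model of acetonitrile (the cyclobutyl member lower) but not in the gas phase.

How often such an estimate holds was counted on some computed cases of the class; for further cases it may hold less often.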